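The forecaster thought at once of the bare carbonyl group on the aldehyde. I write the drawing down and keep it in front of me: `Cl[C:1]([CH:2]=[CH2:6])=[CH2:9].c1cc(C[CH:4]=[O:7])co1>>Cl[C:1]1=[CH:2][CH2:6][C@H:4](Cc2ccoc2)[O:7][CH2:9]1`. As drawn, from left to right, this step is a hetero-Diels-Alder reaction of a diene with a heterodienophile. Partner A is `[CH2:6]=[CH:2][C:1](=[CH2:9])Cl`, which bears C1, C2, C6 and C9, and partner B is `[O:7]=[CH:4]Cc1ccoc1`, which bears C4 and O7.

I read the bonds off the drawing. C6-C4 forms. C9-O7 forms. The ring of the product has six atoms: C1, C2, C6, C4, O7 and C9. C4-O7 drops to a single bond. C6-C2 drops to a single bond, and so does C1-C9. C2-C1 rises to a double bond, and the chlorine stays on C1. The furan ring stands on a methylene group attached to C4.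

Back to the forecaster's reasoning. The forecaster judged the aldehyde unactivated. It thought the furylmethyl group would neither activate nor hinder the carbonyl. It reasoned that the chlorine on C1 would do little for the diene. The forecaster expected that a carbonyl with no Lewis acid on its oxygen would have to pay for this step. It guessed a barrier slightly below the one for a bare diene.

The forecaster reasoned from the polarity of the carbonyl. It expected the electrophilic carbon C4 to engage C6 strongly at the transition state. It expected C6-C4 to be the shorter of the two forming bonds. It thought the oxygen lone pairs would keep C9-O7 long. It judged that the transition state would be central.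

I stop there and open the calculation. I take the geometry first. The path runs in one stage. At the transition state the reacting atoms form a ring of six atoms. The arrangement is endo.

C6-C4 is my next stop. The optimised structure has C6-C4 at 2.03 Å at the transition state. The forecast of 2.05 Å for C6-C4 turned out 0.02 Å too long, which counts as a hit.

I move to the carbon-oxygen bond. Here I find C9-O7 at 2.03 Å. The forecast of 2.35 Å for C9-O7 turned out 0.32 Å too long.

For scale I want the finished ring, which has C6-C4 at 1.54 Å at the product end of the path and C9-O7 at 1.41 Å.

Next I want a measure of bonding. The bond orders are of Wiberg's kind, in the IAO basis, at B3LYP-D3(BJ)/def2-SVP. The forming bonds carry C6-C4 with a bond order of 0.48 at the transition state and C9-O7 with a bond order of 0.36. The carbon skeleton of the diene shows C2-C1 with a bond order of 1.38, C6-C2 with a bond order of 1.41 and C1-C9 with a bond order of 1.45. The carbonyl has C4-O7 with a bond order of 1.43.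

How far has each forming bond come? C6-C4 has covered 48% of the way to its product bond order. C9-O7 has covered 37% of the way to its product bond order. I also note a synchronicity of 0.87 at the transition state.

Where does that put the saddle point on the path? On average the two forming bonds stand at 43% of their change in bond order at the transition state. The blind forecast that the transition state would be central holds: this is a central transition state.

Now the energy. The setting, unless another is named: enthalpy, ωB97M-V/def2-TZVP//B3LYP-D3(BJ)/def2-SVP, the gas phase, with a barrier measured from the separated molecules. I begin with the whole step, which comes to a -24.9 kcal/mol reaction energy at ωB97M-V/def2-TZVP//B3LYP-D3(BJ)/def2-SVP in the gas phase, in enthalpy, between the separate, relaxed molecules of the two sides.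

Then the orbitals. The gap from the HOMO of partner B to the LUMO of partner A at B3LYP-D3(BJ)/def2-SVP, 5.0 eV, is smaller than the gap from the HOMO of partner A to the LUMO of partner B at B3LYP-D3(BJ)/def2-SVP, 5.9 eV.

Then the cost of reaching the saddle point. The 27.3 kcal/mol of electronic energy to distort partner A, the 16.0 kcal/mol of electronic energy to distort partner B and the electronic interaction energy of -23.8 kcal/mol between them add up to the barrier of 19.5 kcal/mol in electronic energy above the separated molecules at B3LYP-D3(BJ)/def2-SVP in the gas phase.

I still need the enthalpy. The number I came for is a barrier of 27.0 kcal/mol at ωB97M-V/def2-TZVP//B3LYP-D3(BJ)/def2-SVP in the gas phase, in enthalpy, above the separated molecules. The blind forecast of 29.5 kcal/mol for the barrier in enthalpy above the separated molecules at ωB97M-V/def2-TZVP//B3LYP-D3(BJ)/def2-SVP in the gas phase turned out 2.5 kcal/mol too high.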